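As drawn in `CCOC(=O)C[C:3]#[CH:4].C[S:9][OH:8]>>CCOC(=O)C/[CH:3]=[CH:4]/[S@:9](C)=[O:8]`, the two alkyne carbons carry different groups: C4 is the terminal carbon and bears one hydrogen, whereas C3 bears a methylene group that links it to the carbonyl carbon of an ethyl ester. This first molecule is an ethyl ester whose four-carbon acyl chain ends in the alkyne. The second molecule is methanesulfenic acid: its sulfur, S9, carries a methyl group and the hydroxyl oxygen O8, and O8 carries the hydrogen H8. In the addition, O8-H8 breaks, H8 goes to C3, where C3-H8 forms, and S9 attaches to the terminal carbon, where C4-S9 forms; C3-C4 drops to a double bond. The product is a sulfoxide: O8 is drawn doubly bonded to S9, which is now a stereogenic centre, and the methylene group on C3 and the sulfur on C4 stand trans across the new double bond.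

This reaction's class has a card (a summary in numbers, counted over reactions of one class), which rests on 30 reactions of our own computing; each is, as drawn, a syn addition of a sulfenic acid to an alkyne over five centres, giving the vinyl sulfoxide; they all pair a terminal alkyne with methanesulfenic acid or another sulfenic acid; where a reaction has more than one path, the card counts the one that forms the new stereogenic double bond in the (E) form; they have 6 to 12 non-hydrogen atoms in all. Measured from the separated molecules, every barrier here is an electronic energy at ωB97M-V/def2-TZVP//B3LYP-D3(BJ)/def2-SVP in the gas phase. The card's median barrier is 14.8 kcal/mol, and eight of ten of its barriers lie between 10.9 kcal/mol and 16.9 kcal/mol. With each member left out in turn, the median of the others misses its barrier by 1.7 kcal/mol on the mean and comes within two kcal/mol for 60% of them. This reaction's own estimate, made without it, is 14.9 kcal/mol. The barrier that the calculation finds for this reaction is 14.6 kcal/mol. This barrier lies inside the span in which eight of ten of the card's barriers lie. The estimate came out 0.3 kcal/mol too high, a miss smaller than the card's mean error of 1.7 kcal/mol. At the saddle point, C3-H8 measures 1.43 Å to 1.56 Å in eight of ten of the card's reactions, 1.46 Å by the card's estimate and 1.45 Å in the calculation; C4-S9 measures 2.31 Å to 2.37 Å in eight of ten of the card's reactions, 2.34 Å by the card's estimate and 2.33 Å in the calculation; O8-H8 measures 1.10 Å to 1.17 Å in eight of ten of the card's reactions, 1.16 Å by the card's estimate and 1.16 Å in the calculation.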